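On the board we have `COC(=O)[C:3]1=[C:7](c2cccc(C#N)c2)[C@H:6]2O[C@@H:5]1[CH:2]=[CH:9]2>>COC(=O)[c:3]1[c:7](-c2cccc(C#N)c2)[cH:6]o[cH:5]1.[CH:9]#[CH:2]`. C3 carries the ester group. C7 carries a phenyl ring with a cyano group at its meta position, and C3 and C7 share a double bond. C5 stands next to C3, C6 stands next to C7, and each of these two ring carbons holds one hydrogen. An oxygen bridges C5 and C6, and the other bridge is C2 and C9, joined by a double bond. Reading across the arrow, we see that C6-C9 and C5-C2 break. The oxygen stays in its ring with C3, C5, C6 and C7, which leaves a furan carrying the ester and the aryl group, and C2 and C9 depart as the alkyne.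

As drawn, from left to right, this step is a retro-Diels-Alder loss of an alkyne from a 7-oxanorbornadiene to a furan.

How high is the saddle point between these two sides? And how far does that number differ from level to level?

The level is B3LYP-D3(BJ)/def2-SVP in the gas phase and the energies are given in electronic energy, unless something else is named; a barrier is counted from the reactant at its lowest located minimum. The saddle point and the minima on both sides were optimised at B3LYP-D3(BJ)/def2-SVP, and every other level here is a single point on those structures. For breaking C6-C9 and C5-C2, the calculation gives a barrier of 39.7 kcal/mol in electronic energy above the reactant at its lowest located minimum at B3LYP-D3(BJ)/def2-SVP in the gas phase. Across the arrow we have a reaction energy in electronic energy between the separate, relaxed molecules of the two sides at B3LYP-D3(BJ)/def2-SVP in the gas phase that comes to 18.3 kcal/mol.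

Now the single points, one level at a time, starting with a change of basis set and the removal of the dispersion correction. The climb to the saddle point comes out as a barrier of 41.7 kcal/mol in electronic energy above the reactant at its lowest located minimum at B3LYP/6-31G(d)//B3LYP-D3(BJ)/def2-SVP in the gas phase. For the two sides of the arrow we then write down a reaction energy in electronic energy between the separate, relaxed molecules of the two sides at B3LYP/6-31G(d)//B3LYP-D3(BJ)/def2-SVP in the gas phase that comes to 15.0 kcal/mol. In electronic energy in the gas phase, the change from B3LYP-D3(BJ)/def2-SVP to B3LYP/6-31G(d)//B3LYP-D3(BJ)/def2-SVP raises the barrier, counted from the reactant at its lowest located minimum, by 2.0 kcal/mol.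

Next we change the functional and keep the basis set of the optimisation. The loss of the alkyne now carries a barrier of 44.9 kcal/mol in electronic energy above the reactant at its lowest located minimum at PBE0-D3(BJ)/def2-SVP//B3LYP-D3(BJ)/def2-SVP in the gas phase. The furan and the alkyne, set against the starting molecule, give a reaction energy in electronic energy between the separate, relaxed molecules of the two sides at PBE0-D3(BJ)/def2-SVP//B3LYP-D3(BJ)/def2-SVP in the gas phase that comes to 27.3 kcal/mol. In electronic energy in the gas phase, the change from B3LYP-D3(BJ)/def2-SVP to PBE0-D3(BJ)/def2-SVP//B3LYP-D3(BJ)/def2-SVP raises the barrier, counted from the reactant at its lowest located minimum, by 5.3 kcal/mol.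

Then a third functional, taken through three basis sets. What does each one give for the same saddle point? With the first basis set, we find a barrier of 42.4 kcal/mol in electronic energy above the reactant at its lowest located minimum at M06-2X/6-31G(d)//B3LYP-D3(BJ)/def2-SVP in the gas phase. The two sides of the arrow stand at a reaction energy in electronic energy between the separate, relaxed molecules of the two sides at M06-2X/6-31G(d)//B3LYP-D3(BJ)/def2-SVP in the gas phase that comes to 19.8 kcal/mol. In electronic energy in the gas phase, the change from B3LYP-D3(BJ)/def2-SVP to M06-2X/6-31G(d)//B3LYP-D3(BJ)/def2-SVP raises the barrier, counted from the reactant at its lowest located minimum, by 2.8 kcal/mol.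

On to the second basis set, where the climb is a barrier of 39.2 kcal/mol in electronic energy above the reactant at its lowest located minimum at M06-2X/6-311+G(d,p)//B3LYP-D3(BJ)/def2-SVP in the gas phase. Across the arrow this time we write a reaction energy in electronic energy between the separate, relaxed molecules of the two sides at M06-2X/6-311+G(d,p)//B3LYP-D3(BJ)/def2-SVP in the gas phase that comes to 15.3 kcal/mol. In electronic energy in the gas phase, the change from B3LYP-D3(BJ)/def2-SVP to M06-2X/6-311+G(d,p)//B3LYP-D3(BJ)/def2-SVP moves the barrier, counted from the reactant at its lowest located minimum, by 0.4 kcal/mol, which counts as about the same.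

The third basis set closes the round on the board with a barrier of 38.9 kcal/mol in electronic energy above the reactant at its lowest located minimum at M06-2X/def2-TZVP//B3LYP-D3(BJ)/def2-SVP in the gas phase. Beside it goes a reaction energy in electronic energy between the separate, relaxed molecules of the two sides at M06-2X/def2-TZVP//B3LYP-D3(BJ)/def2-SVP in the gas phase that comes to 13.6 kcal/mol. In electronic energy in the gas phase, the change from B3LYP-D3(BJ)/def2-SVP to M06-2X/def2-TZVP//B3LYP-D3(BJ)/def2-SVP moves the barrier, counted from the reactant at its lowest located minimum, by 0.8 kcal/mol, which counts as about the same.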